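I start where the forecaster started, with the drawn structures alone. The forecaster thought at once of a formal two-plus-two closure within one molecule. Let me check that reading against the reactant `C/[C:2](N)=[C:9](\C)C[C:5]#[N:3]`. C2 carries an amino group and a methyl group. C2 is doubly bonded to C9. C9 carries a methyl group and a methylene group. That methylene leads to the cyano carbon C5, and C5 is triply bonded to N3. Now the product `C[C:2]1(N)[N:3]=[C:5]2C[C:9]21C`. C9-C5 forms. C2-N3 forms. C2-C9 drops to a single bond, and C5-N3 drops to a double bond. The four reacting atoms make a ring of four. C9, the methylene carbon and C5 make a ring of three, so the product is bicyclic and the two rings share one edge. Good. That is all the drawing tells me.

Now the forecaster's argument, link by link. The forecaster reasoned that the amino group on C2 should make C9 the nucleophilic carbon. It reasoned that the cyano carbon C5 should be the electrophilic partner. The carbon-carbon contact was therefore expected to be the more developed of the two at the saddle point. The forecaster pictured N3 only beginning to swing toward C2, and it expected that gap to be the longer one. The forecaster argued that the single methylene tether would compress the geometry, so it expected the carbon-carbon gap to stay bounded. On position, the forecaster judged that the product rings would be costly and that the step should absorb energy. It concluded that the saddle point should look like the product. On height, the forecaster reasoned that the barrier would have to exceed the reaction energy. It thought that bending the linear cyano group and distorting the enamine would add to the cost. It expected the push and pull between the amino and cyano groups to take something off again.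

Now I turn to the calculation. Geometry comes before energy. At the saddle point the calculation gives C9-C5 at 1.55 Å and C2-N3 at 2.04 Å at the transition state. For reference, the finished ring shows a C9-C5 distance of 1.48 Å at the product end of the path and a C2-N3 distance of 1.56 Å. Next question: how far has each bond come? A word on terms: by bond order is meant the Wiberg bond order in the IAO basis, by charge the IAO charge, at B3LYP-D3(BJ)/def2-SVP. By that count, C9-C5 stands at 81% of its change in bond order at the transition state, and C2-N3 stands at 42% of its change in bond order. As an average, the two forming bonds have made 61% of their change in bond order on average. On the shape of the route, the path has a single stage.

What about the charges on the two ends that the argument leaned on? For the amino-bearing carbon the calculation gives 0.12 e on C2 at the reactant end of the path and 0.31 e on C2 at the transition state. For the nitrogen it gives -0.25 e on N3 at the reactant end of the path and -0.48 e on N3 at the transition state.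

Now I need energies, and a convention for them: unless something else is named, an energy here is an electronic energy at ωB97M-V/def2-TZVP on geometries from B3LYP-D3(BJ)/def2-SVP in the gas phase, and a barrier is counted from the minimum at the reactant end of the path. Between the two minima the calculation gives a reaction energy of 89.3 kcal/mol in electronic energy between the minima at the two ends of the path at ωB97M-V/def2-TZVP//B3LYP-D3(BJ)/def2-SVP in the gas phase. For the climb it gives a 99.4 kcal/mol barrier in electronic energy above the minimum at the reactant end of the path at ωB97M-V/def2-TZVP//B3LYP-D3(BJ)/def2-SVP in the gas phase.

I go through the items one at a time. On the carbon-carbon distance: the blind forecast of 1.98 Å for C9-C5 at the transition state came out 0.43 Å too long. On the carbon-nitrogen distance: the forecast of 2.25 Å for C2-N3 came out 0.21 Å too long. On the position of the saddle point: the blind forecast that the transition state would be late holds: the saddle point is late. On the height: the blind forecast of 49.0 kcal/mol for the barrier in electronic energy above the minimum at the reactant end of the path at ωB97M-V/def2-TZVP//B3LYP-D3(BJ)/def2-SVP in the gas phase came out 50.4 kcal/mol too low.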